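The 2-furyl member is `C[N@+:3](c1ccco1)([CH2:7][C:1]#[CH:5])[O-:8]>>C[N:3](c1ccco1)[O:8][CH:5]=[C:1]=[CH2:7]`, and the benzyl member is `C[N@+:3](Cc1ccccc1)([CH2:7][C:1]#[CH:5])[O-:8]>>C[N:3](Cc1ccccc1)[O:8][CH:5]=[C:1]=[CH2:7]`. The two reactions shown share their class: either one, taken from left to right as drawn, is a [2,3] shift of propargylamine N-oxides to O-allenyl hydroxylamines.

Both members share one reacting core. On the left-hand side of each, N3 carries a formal positive charge and is bonded to O8, which carries a formal negative charge, to a methyl group, to the varied group, and to the methylene carbon C7 of a propargyl chain. In that chain C1 and C5 are joined by a triple bond, with C5 at the terminal end. On the right-hand side of each, both formal charges are gone, O8 links N3 to C5, and C5, C1 and C7 form an allene chain with C7 as its methylene end. The bond C5-O8 forms and C7-N3 breaks. C1-C7 rises to a double bond, and C5-C1, a triple bond on the left-hand side, is a double bond on the right-hand side. The one changed group stands on N3 on both sides, one atom from O8. In the 2-furyl member, a ring carbon of that group is bonded directly to N3. In the benzyl member, the methylene carbon of the group is bonded to N3 and carries the phenyl ring, which stands one carbon away from N3.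

The same structures, those optimised in the gas phase, are used in both media; the four reaction energies are electronic energies, computed at B3LYP-D3(BJ)/def2-SVP; lower means more negative or less positive, and a lower member is named only where the two differ by more than 1.0 kcal/mol; both reaction energies are defined alike: the difference between the reactant and the product, each at its lowest located minimum, with the left-hand side subtracted. The 2-furyl member has a reaction energy of -27.4 kcal/mol in the gas phase, the benzyl member one of -17.6 kcal/mol; the difference comes to 9.8 kcal/mol, and the lower value belongs to the 2-furyl member. For the reaction energy in a conductor-like polarizable continuum model of toluene the calculation returns -23.8 kcal/mol for the 2-furyl member and -14.4 kcal/mol for the benzyl member, so that the 2-furyl member lies 9.4 kcal/mol lower. Run the benzyl member's reaction forwards and the 2-furyl member's backwards, on paper: the energy of that exchange is the benzyl member's reaction energy less the 2-furyl member's. The 2-furyl member's reaction energy shifts by +3.6 kcal/mol between the gas phase and the conductor-like model of toluene; the benzyl member's shifts by +3.2 kcal/mol; with its sign, the difference is +9.8 kcal/mol before and +9.4 kcal/mol after the change, 0.4 kcal/mol apart. The count for this class covers 46 pairs built from 36 reactions: one reaction energy shifts by 3.6 kcal/mol and a pair's difference by 0.2 kcal/mol (median sizes); in eight pairs out of ten the difference changes by 0.5 kcal/mol at most; ranking is possible in the gas phase for 25 pairs: in the conductor-like model of toluene the ranking comes out the same in 23, opposite in none, too close to call in 2; the pairs counted for the class include this pair. If a pair is a new one of this class, the difference in the gas phase is kept as the estimate in the conductor-like model of toluene, with 0.5 kcal/mol either way covering eight cases out of ten; in 23 of the 25 ranked pairs the lower member stays the same; single reaction energies are shifted at least twice as much, 3.6 kcal/mol against 0.2 kcal/mol in the median; the accuracy of the continuum model is not what these counts test. Carried over unchanged, this pair's difference would be off by 0.4 kcal/mol, within the 0.5 kcal/mol allowed; and the 2-furyl member keeps the lower reaction energy from the gas phase to the conductor-like model of toluene.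

How often such an estimate holds was counted on some computed cases of the class; for further cases it may hold less often.

On the same geometries the more reliable ωB97M-V/def2-TZVP gives gas-phase reaction energies of -20.2 kcal/mol for the 2-furyl member and -11.7 kcal/mol for the benzyl member.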